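The reaction as drawn, `O=C[C@H:9]1[CH2:1][C:8](c2ccccc2)=[N:2]1>>O=C/[CH:9]=[N:2]/[C:8](c1ccccc1)=[CH2:1]`, carries a formyl group on C9 and a phenyl group on C8, with C1 a methylene carbon bonded to both. N2 bears no substituent. In the reactant, C1, C8, N2 and C9 form a four-membered ring, and the double bond of that ring joins C8 to N2. In the product the ring is gone, and a chain runs from the formyl group through C9, N2 and C8 to the methylene end at C1. Reading across the two sides, C1-C9 breaks. C1-C8 rises to a double bond, N2-C9 rises to a double bond, and C8-N2 drops to a single bond. The phenyl group stays on C8 and the formyl group stays on C9.

As drawn, from left to right, this step is a four-electron ring opening of a 1-azetine.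

The saddle point, which has the formyl group s-trans to the forming N2-C9 double bond, and the minima on both sides were optimised at B3LYP-D3(BJ)/def2-SVP in gas phase. Each other level in this discussion is a single point on those geometries. How high does the barrier stand at each level, and what reaction energy goes with each? How far does each barrier lie from the number at the geometry's own level?

What follows is electronic energy at B3LYP-D3(BJ)/def2-SVP in the gas phase wherever nothing else is named, with each barrier counted from the reactant at its lowest located minimum. On that footing the step has a barrier of 31.8 kcal/mol in electronic energy above the reactant at its lowest located minimum at B3LYP-D3(BJ)/def2-SVP in the gas phase. The first single point yields a barrier of 32.1 kcal/mol in electronic energy above the reactant at its lowest located minimum at B3LYP/6-31G(d)//B3LYP-D3(BJ)/def2-SVP in the gas phase. The second gives a barrier of 32.0 kcal/mol in electronic energy above the reactant at its lowest located minimum at B3LYP/def2-SVP//B3LYP-D3(BJ)/def2-SVP in the gas phase. The third comes out at a barrier of 34.2 kcal/mol in electronic energy above the reactant at its lowest located minimum at PBE0-D3(BJ)/def2-TZVP//B3LYP-D3(BJ)/def2-SVP in the gas phase.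

Now the two sides of the step. The optimised structures have a reaction energy of -4.1 kcal/mol in electronic energy between the separate, relaxed molecules of the two sides at B3LYP-D3(BJ)/def2-SVP in the gas phase. The first single point yields a reaction energy of -2.8 kcal/mol in electronic energy between the separate, relaxed molecules of the two sides at B3LYP/6-31G(d)//B3LYP-D3(BJ)/def2-SVP in the gas phase. The second gives a reaction energy of -3.8 kcal/mol in electronic energy between the separate, relaxed molecules of the two sides at B3LYP/def2-SVP//B3LYP-D3(BJ)/def2-SVP in the gas phase. The third comes out at a reaction energy of 1.1 kcal/mol in electronic energy between the separate, relaxed molecules of the two sides at PBE0-D3(BJ)/def2-TZVP//B3LYP-D3(BJ)/def2-SVP in the gas phase.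

The shifts of the barrier remain, taken in the same order of levels. For the first single point, going from B3LYP-D3(BJ)/def2-SVP to B3LYP/6-31G(d)//B3LYP-D3(BJ)/def2-SVP, in electronic energy in the gas phase, moves the barrier, counted from the reactant at its lowest located minimum, by 0.4 kcal/mol, which counts as about the same. For the dispersion term, at B3LYP-D3(BJ)/def2-SVP, in electronic energy, the D3(BJ) dispersion term moves the barrier, counted from the reactant at its lowest located minimum, by 0.2 kcal/mol, which counts as about the same. Finally, going from B3LYP-D3(BJ)/def2-SVP to PBE0-D3(BJ)/def2-TZVP//B3LYP-D3(BJ)/def2-SVP, in electronic energy in the gas phase, raises the barrier, counted from the reactant at its lowest located minimum, by 2.4 kcal/mol.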